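The forecaster thought at once of a conjugated chain of four atoms and an alkene with a methoxy group. The step as drawn is `C/[CH:8]=[CH:5]\[CH:2]=[O:7].CO[C:6](C)=[CH2:4]>>CO[C@:6]1(C)[O:7][CH:2]=[CH:5][C@@H:8](C)[CH2:4]1`. As drawn, from left to right, this step is a hetero-Diels-Alder reaction of a heterodiene with an alkene. Partner A is `C/[CH:8]=[CH:5]\[CH:2]=[O:7]`, which bears C2, C5, O7 and C8, and partner B is `[CH2:4]=[C:6](C)OC`, which bears C4 and C6.

What must change on paper? Two bonds form, C8-C4 and O7-C6, and they close a six-membered ring of O7, C2, C5, C8, C4 and C6. C5-C2 rises to a double bond, while C8-C5, C2-O7 and C4-C6 each drop to a single bond. C8 bears a methyl group, and C6 bears a methyl and a methoxy group, so C6 ends up joined to two oxygens.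

Which end should bond first? The forecaster reasoned that the methoxy group on C6 would push electron density onto C4. It reasoned that C4 would then attack C8, the electrophilic carbon of the conjugated chain. The forecaster concluded that C8-C4 would be well on its way at the transition state and that O7-C6 would only be starting.

What would that mean for the geometry? The forecaster expected C8-C4 to be short at the transition state and O7-C6 to be much longer. One bond partly formed and the other just starting should place the transition state on the early side of the path.

And the height of the pass? The forecaster argued that a strongly exothermic step and an alkene activated by its methoxy group would hold the barrier down. It thought that a compact pair of molecules would keep the barrier from being very low.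

Now the saddle point itself: how far apart do the reacting ends stand? The optimised structure has C8-C4 measuring 1.91 Å at the transition state. The forecast of 2.05 Å for C8-C4 turned out 0.14 Å too long, which counts as a hit. At the oxygen end, the same structure has O7-C6 measuring 2.77 Å. The forecast of 2.50 Å for O7-C6 turned out 0.27 Å too short. For scale, the ring at the close of the path has C8-C4 measuring 1.54 Å at the product end of the path and O7-C6 measuring 1.44 Å.

What does it cost to reach that structure? As for the energies, unless something else is named, barriers are counted from the separated molecules and given in electronic energy, in the gas phase, at B3LYP-D3(BJ)/def2-SVP. The calculation gives a 13.6 kcal/mol barrier above the separated molecules, in electronic energy at B3LYP-D3(BJ)/def2-SVP in the gas phase. The blind forecast of 16.0 kcal/mol for the barrier in electronic energy above the separated molecules at B3LYP-D3(BJ)/def2-SVP in the gas phase turned out 2.4 kcal/mol too high. The step as a whole carries a reaction energy that comes to -32.3 kcal/mol between the separate, relaxed molecules of the two sides, in electronic energy at B3LYP-D3(BJ)/def2-SVP in the gas phase.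

Which partner pays for the climb? The 21.5 kcal/mol of electronic energy to distort partner A, the 14.3 kcal/mol of electronic energy to distort partner B and the electronic interaction energy of -22.2 kcal/mol between them add up to the barrier of 13.6 kcal/mol in electronic energy above the separated molecules at B3LYP-D3(BJ)/def2-SVP in the gas phase. The electronic distortion energy of partner B at B3LYP-D3(BJ)/def2-SVP in the gas phase, 14.3 kcal/mol, is smaller than that of partner A, 21.5 kcal/mol.

Which orbitals face each other across the two molecules? Partner B brings the HOMO of partner B at -6.0 eV, and partner A brings the LUMO of partner A at -1.9 eV. The gap from the HOMO of partner B to the LUMO of partner A, 4.1 eV, is smaller than the gap from the HOMO of partner A to the LUMO of partner B, 7.7 eV.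

Does charge pass between the partners? By bond order is meant the Wiberg bond order in the IAO basis, by charge the IAO charge. Partner B has given up 0.35 e of charge at the transition state, and partner A has taken up 0.35 e of charge at the transition state.

How far has each bond come on the way to the ring? The two new contacts show a bond order of 0.55 for C8-C4 at the transition state and a bond order of 0.10 for O7-C6. C8-C4 has covered 56% of the way to its product bond order, and O7-C6 has covered 11% of the way to its product bond order. Within the old chain, the saddle point shows a bond order of 1.55 for C2-O7, a bond order of 1.36 for C5-C2 and a bond order of 1.30 for C8-C5. Along the path the bonds change in one stage. The two forming bonds have made 33% of their change in bond order on average at the transition state.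

The blind forecast that the transition state would be early holds: the transition state is early.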